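I start where the forecaster started, with the drawn step: `CN(C)C(=O)[CH2:7][C:8](C)(C)[Se@:2](C)=[O:1]>>CN(C)C(=O)[CH:7]=[C:8](C)C.C[Se:2][OH:1]`. The step drawn here, read from left to right, is a selenoxide syn elimination. The forecaster pictured one motion with no charged intermediate. It reasoned that O1 would pluck H7 from C7 while C8-Se2 stretched.

I read the drawing for myself and commit to it. C7 carries H7 and the dimethylamide group. C8 carries two methyl groups and Se2. Se2 carries a methyl group and O1. So H7-C7 breaks, C8-Se2 breaks and H7-O1 forms. C7-C8 rises to a double bond, and Se2-O1 drops to a single bond.

Now the barrier, through the forecaster's eyes. The forecaster reasoned that H7 should be somewhat acidic beside the carbonyl. It expected the basic oxygen O1 to take that hydrogen easily. It argued that tertiary C8 should bear partial positive character with ease. It expected the new double bond to be conjugated with the carbonyl at the transition state. It concluded that these effects should bring the barrier under that of an unactivated alkyl selenoxide.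

Next the geometry. The forecaster expected C8-Se2 to be stretched past its normal length at the transition state. It expected H7 to be caught in transit between C7 and O1. It reasoned that bond making and bond breaking should both be advanced and unfinished. It concluded that the transition state would be central.

I leave the forecast now and go to the calculation. I need one convention before any energy: energies are given in enthalpy at ωB97M-V/def2-TZVP//B3LYP-D3(BJ)/def2-SVP in the gas phase and a barrier is counted from the reactant at its lowest located minimum, unless something else is named. The calculation gives a barrier of 15.6 kcal/mol at ωB97M-V/def2-TZVP//B3LYP-D3(BJ)/def2-SVP in the gas phase, in enthalpy, above the reactant at its lowest located minimum. The blind forecast of 19.0 kcal/mol for the barrier in enthalpy above the reactant at its lowest located minimum at ωB97M-V/def2-TZVP//B3LYP-D3(BJ)/def2-SVP in the gas phase came out 3.4 kcal/mol too high. For the whole step I note a reaction energy of 0.5 kcal/mol at ωB97M-V/def2-TZVP//B3LYP-D3(BJ)/def2-SVP in the gas phase, in enthalpy, between the separate, relaxed molecules of the two sides.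

Now the bonds, one at a time. The transition state has the amide carbonyl group s-cis to the forming C7-C8 double bond. I turn to the bond that H7 leaves. I begin with H7-C7 at 1.11 Å at the reactant end of the path. Then comes H7-C7 at 1.35 Å at the transition state. The forecast of 1.35 Å for H7-C7 came out exactly right, which counts as a hit.

The other bond that breaks joins carbon to selenium. Its start is C8-Se2 at 2.06 Å at the reactant end of the path. At the saddle point I find C8-Se2 at 2.35 Å at the transition state. The forecast of 2.45 Å for C8-Se2 came out 0.10 Å too long, which counts as a hit.

Now the oxygen end of the transfer. Here I see H7-O1 at 1.27 Å, and then comes H7-O1 at 0.97 Å at the product end of the path.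

Charges and bond orders are next. The bond orders are of Wiberg's kind, in the IAO basis and the charges are IAO charges, at B3LYP-D3(BJ)/def2-SVP. Selenium carries a charge of 1.03 e on Se2 at the reactant end of the path, then a charge of 0.77 e on Se2 at the transition state. The oxygen carries a charge of -0.88 e on O1 at the reactant end of the path, then a charge of -0.73 e on O1 at the transition state.

How far have the bonds come? The saddle point has an H7-O1 bond order of 0.42, an H7-C7 bond order of 0.46 and a C8-Se2 bond order of 0.54. I set two of these side by side: the bond order of C8-Se2 at the transition state, 0.54, is larger than that of H7-C7, 0.46. The new double bond shows a C7-C8 bond order of 1.19 at the transition state. The path has a single stage. For the hydrogen in transit, along the path H7-C7 and H7-O1 change together.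

Now the same question as progress. On the hydrogen's two bonds, H7-O1 stands at 48% of its change in bond order at the transition state, and H7-C7 stands at 50% of its change in bond order. On the selenium bond, C8-Se2 stands at 31% of its change in bond order. At the transition state, H7-C7 is further along than C8-Se2. The three forming and breaking bonds have made 43% of their change in bond order on average at the transition state, with a synchronicity of 0.86 at the transition state. The blind forecast that the transition state would be central holds: the saddle point is central.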